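Let us start with what stands on the board. In `O=[C:9]([OH:1])[CH3:3]` the carboxyl carbon C9 carries a carbonyl oxygen, the hydroxyl oxygen O1 and the methyl carbon C3, and H3 is one of the hydrogens on C3. In `CC[C:8](C)=[CH2:5]` the alkene carbon C8 bears a methyl and an ethyl group, while C5 is a plain methylene end.

On the product side we have `O=[C:9]=[CH2:3]` and `CC[C:8](C)([OH:1])[CH3:5]`. We read the changes off bond by bond. C5-H3 forms and C8-O1 forms. C3-H3 breaks and C9-O1 breaks. C3-C9 rises to a double bond, and C8-C5 drops to a single bond. So the acid hands its hydroxyl group to C8 and a methyl hydrogen to C5, and what is left of it is the ketene. At the saddle point the reacting atoms O1, C9, C3, H3, C5 and C8 form a ring of six atoms.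

The saddle point and the minima on both sides were optimised at B3LYP-D3(BJ)/def2-SVP; each further level is a single point on those structures. How high is the barrier at each level? How far does the number differ between them, and what does the reaction energy do?

We fix our convention before any number goes on the board: unless something else is named, an energy here is an electronic energy at B3LYP-D3(BJ)/def2-SVP in the gas phase, and a barrier is counted from the separated molecules.

For the height of the saddle point, the barrier in electronic energy above the separated molecules in the gas phase, always with the saddle point and the minima on both sides as optimised at B3LYP-D3(BJ)/def2-SVP, comes to 52.6 kcal/mol at B3LYP-D3(BJ)/def2-SVP, 61.0 kcal/mol at M06-2X/def2-TZVP and 60.1 kcal/mol at ωB97M-V/def2-TZVP.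

Now the two sides of the reaction. At the geometry's own level we find a 23.2 kcal/mol reaction energy in electronic energy between the separate, relaxed molecules of the two sides at B3LYP-D3(BJ)/def2-SVP in the gas phase. Next to it we write a 20.8 kcal/mol reaction energy in electronic energy between the separate, relaxed molecules of the two sides at M06-2X/def2-TZVP//B3LYP-D3(BJ)/def2-SVP in the gas phase. The third entry is a 21.2 kcal/mol reaction energy in electronic energy between the separate, relaxed molecules of the two sides at ωB97M-V/def2-TZVP//B3LYP-D3(BJ)/def2-SVP in the gas phase.

Then the shifts in the barrier, in the same order of levels. In electronic energy in the gas phase, the change from B3LYP-D3(BJ)/def2-SVP to M06-2X/def2-TZVP//B3LYP-D3(BJ)/def2-SVP raises the barrier, counted from the separated molecules, by 8.4 kcal/mol. In electronic energy in the gas phase, the change from B3LYP-D3(BJ)/def2-SVP to ωB97M-V/def2-TZVP//B3LYP-D3(BJ)/def2-SVP raises the barrier, counted from the separated molecules, by 7.5 kcal/mol.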